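On seeing `COC(OC)[C:4]1=[CH:1][C:2](C)(C)[S:8][CH:5]=[CH:6]1>>COC(OC)/[C:4]([CH:1]=[C:2](C)C)=[CH:6]/[CH:5]=[S:8]`, the forecaster thought that the carbon-sulfur single bond would be long and relatively weak.

The step drawn here, read from left to right, is a six-electron ring opening of a 2H-thiopyran, in which the bond from sulfur to the saturated ring carbon breaks, to an open-chain thiocarbonyl compound with a cis middle double bond.

Reading the drawing for my own use: the ring has six atoms, and going round it they are S8, C2, C1, C4, C6 and C5. C2 is the saturated carbon and carries two methyl groups. C4 carries the dimethoxymethyl group. The ring double bonds on the left are C1-C4 and C6-C5. No atoms are lost or gained between the two drawings, so the two sides are isomers. S8-C2 breaks, and the open chain then runs C2, C1, C4, C6, C5, S8, with the thiocarbonyl group at its far end. C2-C1 rises to a double bond, C4-C6 rises to a double bond and S8-C5 rises to a double bond, while C1-C4 drops to a single bond and C6-C5 drops to a single bond.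

The forecaster reasoned that the two methyl groups on C2 would help. It thought they would stabilise the character developing on that carbon as the bond to sulfur stretched. It expected them to lower the barrier as well. The forecaster judged that the weak bond and the methyl groups would set the height of the barrier, and it guessed a value from them. Against this, the forecaster argued that the thiocarbonyl end would be an unstable group. It expected the step to be uphill for that reason. The forecaster concluded that the transition state should be late, on the product side of the path. The breaking bond was expected to be clearly stretched at that point, and the forecaster attached a distance to that.

Now the calculation. The saddle point on this path carries a single imaginary frequency of 251i cm-1.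

How far does the breaking bond stretch? The optimised structures have S8-C2 at 1.86 Å at the reactant end of the path and S8-C2 at 2.63 Å at the transition state. The forecast of 2.40 Å for S8-C2 was 0.23 Å too short.

A note on the scheme before going on: the bond orders are of Wiberg's kind, in the IAO basis and the charges are IAO charges, at B3LYP-D3(BJ)/def2-SVP.

What happens to the charges on the two atoms that part company? S8 starts with a charge of 0.15 e on S8 at the reactant end of the path and reaches a charge of -0.07 e on S8 at the transition state. On C2 the path goes from a charge of -0.01 e on C2 at the reactant end of the path to a charge of 0.13 e on C2 at the transition state.

And the bonds around the ring? Here there is an S8-C2 bond order of 0.28, alongside an S8-C5 bond order of 1.55 and a C2-C1 bond order of 1.46. The carbon chain has a C4-C6 bond order of 1.41, a C1-C4 bond order of 1.34 and a C6-C5 bond order of 1.37. S8-C2 has made 73% of its change in bond order. Along the path the bonds change in one stage.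

Where on the path does the saddle point sit? The blind forecast that the transition state would be late holds: the saddle point is late.

Energies come at the end of these notes. Unless something else is named, an energy here is a free energy (low modes after Grimme, 1 atm) at PBE0-D3(BJ)/def2-TZVP on geometries from B3LYP-D3(BJ)/def2-SVP in the gas phase, and a barrier is counted from the minimum at the reactant end of the path. For the ring opening the calculation has a reaction energy of 20.7 kcal/mol in free energy (low modes after Grimme, 1 atm) between the minima at the two ends of the path at PBE0-D3(BJ)/def2-TZVP//B3LYP-D3(BJ)/def2-SVP in the gas phase.

How high is the climb? It comes out as a 25.8 kcal/mol barrier in free energy (low modes after Grimme, 1 atm) above the minimum at the reactant end of the path at PBE0-D3(BJ)/def2-TZVP//B3LYP-D3(BJ)/def2-SVP in the gas phase. The blind forecast of 27.0 kcal/mol for the barrier in free energy (low modes after Grimme, 1 atm) above the minimum at the reactant end of the path at PBE0-D3(BJ)/def2-TZVP//B3LYP-D3(BJ)/def2-SVP in the gas phase was 1.2 kcal/mol too high, which counts as a hit.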